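Let us look at what sits where in `F[C:5]([CH:8]=[CH2:7])=[CH2:9].C[C:6](C=O)=[CH2:3]>>C[C@@:6]1(C=O)[CH2:7][CH:8]=[C:5](F)[CH2:9][CH2:3]1`. On the diene, fluorine sits on C5, an inner carbon, and its neighbouring inner carbon C8 carries a hydrogen. The two ends of the diene, C7 and C9, are methylene ends. In the second molecule, C6 carries a methyl group and a formyl group, while C3, at the other end of its double bond, is a methylene end.

As drawn, from left to right, this step is a Diels-Alder reaction.

Two bonds form, C7-C6 and C9-C3, and C6 becomes a ring carbon with four carbon neighbours. C8-C5 rises to a double bond, and C7-C8, C5-C9 and C6-C3 drop to a single bond. The product is a six-membered ring, with the fluorine on a ring double bond and with C5 and C6 facing each other across the ring. At the transition state the reacting atoms form a ring of six atoms, and the path we follow is exo, with the formyl group s-cis to the C6-C3 double bond.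

What would we ask of these structures before any number? We want to know how high the climb should be and where the step should end. The forecaster reasoned that the methyl group on C6 would push the barrier above that of the same addition without it. It also thought the fluorine on C5 would hardly move the barrier. The forecaster expected a strongly downhill reaction from trading two pi bonds for two sigma bonds. It thought the new quaternary centre at C6 would take slightly from that.

We need to agree on terms before we write anything on the board: energies are given in electronic energy at ωB97M-V/def2-TZVP//B3LYP-D3(BJ)/def2-SVP in the gas phase and a barrier is counted from the separated molecules, unless something else is named. With that settled, this exo path has a 21.1 kcal/mol barrier above the separated molecules, in electronic energy at ωB97M-V/def2-TZVP//B3LYP-D3(BJ)/def2-SVP in the gas phase.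

The blind forecast of 21.5 kcal/mol for the barrier in electronic energy above the separated molecules at ωB97M-V/def2-TZVP//B3LYP-D3(BJ)/def2-SVP in the gas phase was 0.4 kcal/mol too high, which counts as a hit.

We turn to the levels next: one set of structures, the saddle point and the minima on both sides as optimised at B3LYP-D3(BJ)/def2-SVP, gives a barrier in electronic energy above the separated molecules in the gas phase of 13.5 kcal/mol at B3LYP-D3(BJ)/def2-SVP, 12.6 kcal/mol at B3LYP-D3(BJ)/6-31G(d), 18.3 kcal/mol at M06-2X/6-311+G(d,p), 14.1 kcal/mol at PBE0-D3(BJ)/def2-TZVP and 21.1 kcal/mol at ωB97M-V/def2-TZVP. Let us now take the shifts one at a time. First, with B3LYP-D3(BJ)/def2-SVP as the reference, B3LYP-D3(BJ)/6-31G(d)//B3LYP-D3(BJ)/def2-SVP moves the barrier, counted from the separated molecules, by no more than 0.9 kcal/mol, in electronic energy in the gas phase: the two values count as about the same. Second, with B3LYP-D3(BJ)/def2-SVP as the reference, PBE0-D3(BJ)/def2-TZVP//B3LYP-D3(BJ)/def2-SVP moves the barrier, counted from the separated molecules, by no more than 0.6 kcal/mol, in electronic energy in the gas phase: the two values count as about the same. Third, with B3LYP-D3(BJ)/def2-SVP as the reference, M06-2X/6-311+G(d,p)//B3LYP-D3(BJ)/def2-SVP gives a barrier, counted from the separated molecules, that is 4.8 kcal/mol higher, in electronic energy in the gas phase.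

Where does the step lead? The path ends with a reaction energy of -38.6 kcal/mol between the minima at the two ends of the path, in electronic energy at ωB97M-V/def2-TZVP//B3LYP-D3(BJ)/def2-SVP in the gas phase. The same path has a reaction energy of -35.6 kcal/mol between the minima at the two ends of the path, in electronic energy at B3LYP-D3(BJ)/def2-SVP in the gas phase. The two sides show a reaction energy of -43.8 kcal/mol between the separate, relaxed molecules of the two sides, in electronic energy at ωB97M-V/def2-TZVP//B3LYP-D3(BJ)/def2-SVP in the gas phase.

The blind forecast of -37.0 kcal/mol for the reaction energy in electronic energy between the separate, relaxed molecules of the two sides at ωB97M-V/def2-TZVP//B3LYP-D3(BJ)/def2-SVP in the gas phase was 6.8 kcal/mol too high.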